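Look at the two partners in `C1COC([C:5]#[N+:6][S-:2])O1.CC(C)(C)[C:9]#[CH:3]>>CC(C)(C)[c:9]1[c:5](C2OCCO2)[n:6][s:2][cH:3]1` and start with the groups on the reacting atoms. What sits on C5? A ring, joined to C5 through the one carbon that stands between the two ring oxygens. Count the atoms of that ring and you get five, two of them oxygen. Next to C5 stands N6, bonded to it by a triple bond and drawn with a formal plus charge. Next to N6 stands S2, the end atom of the chain, drawn with a formal minus charge. And the other partner? There C9 carries a tert-butyl group, C3 carries a single hydrogen, and a triple bond joins the two.

Now read the right-hand side of the reaction. Which atom of the alkyne meets which atom of the chain? The drawing tells you: C5 meets C9, and S2 meets C3. So two bonds form, C5-C9 and S2-C3, and the atoms C5, N6, S2, C3 and C9 stand in one ring. The tert-butyl group stays on C9, the oxygen ring stays on C5, and the hydrogen stays on C3. C5-N6 and C9-C3, the two triple bonds of the left-hand side, are ring bonds on the right.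

As drawn, from left to right, this step is a 1,3-dipolar cycloaddition of a nitrile sulfide to an alkyne.

You need two conventions for what comes now. The level is B3LYP-D3(BJ)/def2-SVP in the gas phase and the energies are given in electronic energy, unless something else is named; a barrier is counted from the complex of the two partners. Charges are IAO charges and bond orders are Wiberg bond orders in the IAO basis.

Begin on the reactant side of the path and look at the atom pairs C5 and C9, S2 and C3. At 2% of the stretch of the path in which the bonds change the electronic energy at B3LYP-D3(BJ)/def2-SVP in the gas phase is 12.5 kcal/mol above the complex of the two partners, with C5-C9 at 2.71 Å (bond order 0.06), S2-C3 at 2.90 Å (0.08).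

Where does the transition state lie? The transition state comes at 26% of the stretch of the path in which the bonds change. Judged by how far the bond changes have come, the transition state is early.

What does the climb come to? The calculation puts it at a barrier of 16.6 kcal/mol in electronic energy above the complex of the two partners at B3LYP-D3(BJ)/def2-SVP in the gas phase. Beside that stands a barrier of 19.2 kcal/mol in electronic energy above the complex of the two partners at ωB97M-V/def2-TZVP//B3LYP-D3(BJ)/def2-SVP in the gas phase.

In how many stages does the path run? The path runs in one stage.

Do the two new bonds change together or one after the other? S2-C3 and C5-C9 are about equally far along at the transition state. Now each new bond by itself: C5-C9 reaches half of its change at 49% of the stretch of the path in which the bonds change, and S2-C3 reaches half of its change at 49% of that stretch.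

Then look at C5-C9 and S2-C3 once more. At 74% of the stretch of the path in which the bonds change the electronic energy at B3LYP-D3(BJ)/def2-SVP in the gas phase is 26.9 kcal/mol below the complex of the two partners, with C5-C9 at 1.71 Å (bond order 0.96), S2-C3 at 2.15 Å (0.91). The point at 74% of that stretch is not the path's end: its energy stands 46.9 kcal/mol above the minimum at the product end of the path. The calculation finds a reaction energy in electronic energy between the minima at the two ends of the path at B3LYP-D3(BJ)/def2-SVP in the gas phase that comes to -73.8 kcal/mol.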